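The four-carbon partner `Br[C:2]([CH:8]=[CH2:3])=[CH2:4]` carries its bromine on C2, an inner carbon of the chain C3, C8, C2, C4; both ends, C3 and C4, are unsubstituted methylene carbons, and C8 bears one hydrogen. The other partner, `FC(F)(F)[CH:5]=[O:9]`, is an aldehyde whose carbonyl carbon C5 holds a trifluoromethyl group and one hydrogen, with O9 as the carbonyl oxygen. In the product `FC(F)(F)[C@H:5]1[CH2:3][CH:8]=[C:2](Br)[CH2:4][O:9]1` the two molecules are joined at both ends. C3-C5 forms, and C4-O9 forms, so a ring of five carbons and one oxygen is closed. Within the former chain, C3-C8 drops to a single bond and C2-C4 drops to a single bond, while C8-C2 rises to a double bond that still carries the bromine on C2. The carbonyl bond C5-O9 drops to a single bond, and C5 becomes a stereocentre next to the ring oxygen. The orientation is fixed by the drawn product: the bromine-bearing C2 is linked through C4 to O9, and the trifluoromethyl-bearing C5 is linked to C3. At the saddle point the reacting atoms form a ring of six atoms, in the endo arrangement.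

The saddle point and the minima on both sides of it were optimised at B3LYP-D3(BJ)/def2-SVP in the gas phase; each other level enters as a single point on those optimised structures. Three questions are open. What does the change to B3LYP-D3(BJ)/6-31G(d) do to the barrier of this step? What does the change to M06-2X/6-31G(d) do? What does the change to PBE0-D3(BJ)/def2-TZVP do? One convention comes before any energy: unless something else is named, an energy here is an electronic energy at B3LYP-D3(BJ)/def2-SVP in the gas phase, and a barrier is counted from the separated molecules.

The shifts come before the barriers, one level after another in the order of the three questions. For this saddle point, in electronic energy in the gas phase, the change from B3LYP-D3(BJ)/def2-SVP to B3LYP-D3(BJ)/6-31G(d)//B3LYP-D3(BJ)/def2-SVP lowers the barrier, counted from the separated molecules, by 1.2 kcal/mol. For the second of the single-point levels, in electronic energy in the gas phase, the change from B3LYP-D3(BJ)/def2-SVP to M06-2X/6-31G(d)//B3LYP-D3(BJ)/def2-SVP raises the barrier, counted from the separated molecules, by 1.7 kcal/mol. For the remaining level, in electronic energy in the gas phase, the change from B3LYP-D3(BJ)/def2-SVP to PBE0-D3(BJ)/def2-TZVP//B3LYP-D3(BJ)/def2-SVP raises the barrier, counted from the separated molecules, by 1.7 kcal/mol.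

How high, then, is the barrier itself at each of the four levels? Taken in the same order of levels, the barrier in electronic energy above the separated molecules in the gas phase, always with the saddle point and the minima on both sides as optimised at B3LYP-D3(BJ)/def2-SVP, comes to 12.7 kcal/mol at B3LYP-D3(BJ)/def2-SVP, 11.5 kcal/mol at B3LYP-D3(BJ)/6-31G(d), 14.4 kcal/mol at M06-2X/6-31G(d) and 14.4 kcal/mol at PBE0-D3(BJ)/def2-TZVP.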